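Two bonds have to form in `F/[CH:1]=[CH:2]/[CH:5]=[CH2:6].O=C1OCC[C:8]1=[CH2:7]>>O=C1OCC[C@@:8]12[C@@H:1](F)[CH:2]=[CH:5][CH2:6][CH2:7]2`: C6-C7 and C1-C8. I check the rest of the drawing. C2-C1 drops to a single bond. C6-C5 drops to a single bond. C7-C8 drops to a single bond. C5-C2 rises to a double bond. C1 carries the fluorine. C8 stands in a five-membered ring, next to the carbonyl carbon. In the product, C1, C2, C5, C6, C7 and C8 make a six-membered ring, and C8 belongs to both rings.

As drawn, from left to right, this step is a Diels-Alder reaction.

The saddle point and the minima on both sides were optimised at B3LYP-D3(BJ)/def2-SVP. Every other level is a single point on those geometries. At the saddle point the reacting atoms form a ring of six atoms, and the shape is endo. Now I ask what is open. How far does the barrier differ at each other level? What are the barriers themselves? What is the reaction energy at each level?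

Unless something else is named, an energy here is an electronic energy at B3LYP-D3(BJ)/def2-SVP in the gas phase and a barrier is counted from the separated molecules.

I take the shifts one at a time, starting with the same functional and another basis set. In electronic energy in the gas phase, the change from B3LYP-D3(BJ)/def2-SVP to B3LYP-D3(BJ)/6-31G(d)//B3LYP-D3(BJ)/def2-SVP moves the barrier, counted from the separated molecules, by 0.3 kcal/mol: the two values count as about the same. Now I change the functional and keep the basis set of the geometry's level. In electronic energy in the gas phase, the change from B3LYP-D3(BJ)/def2-SVP to ωB97X-D/def2-SVP//B3LYP-D3(BJ)/def2-SVP raises the barrier, counted from the separated molecules, by 4.4 kcal/mol. I stay with that functional and change the basis set. In electronic energy in the gas phase, the change from B3LYP-D3(BJ)/def2-SVP to ωB97X-D/6-311+G(d,p)//B3LYP-D3(BJ)/def2-SVP raises the barrier, counted from the separated molecules, by 7.2 kcal/mol. One more basis set for it comes next. In electronic energy in the gas phase, the change from B3LYP-D3(BJ)/def2-SVP to ωB97X-D/def2-TZVP//B3LYP-D3(BJ)/def2-SVP raises the barrier, counted from the separated molecules, by 8.9 kcal/mol. I finish with one further functional. In electronic energy in the gas phase, the change from B3LYP-D3(BJ)/def2-SVP to ωB97M-V/def2-TZVP//B3LYP-D3(BJ)/def2-SVP raises the barrier, counted from the separated molecules, by 7.7 kcal/mol.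

That settles the shifts, and I move to the barriers in the same order. My starting value is a 10.3 kcal/mol barrier above the separated molecules, in electronic energy at B3LYP-D3(BJ)/def2-SVP in the gas phase. Beside it I write a 10.0 kcal/mol barrier above the separated molecules, in electronic energy at B3LYP-D3(BJ)/6-31G(d)//B3LYP-D3(BJ)/def2-SVP in the gas phase. Next I note a 14.7 kcal/mol barrier above the separated molecules, in electronic energy at ωB97X-D/def2-SVP//B3LYP-D3(BJ)/def2-SVP in the gas phase. Then comes a 17.5 kcal/mol barrier above the separated molecules, in electronic energy at ωB97X-D/6-311+G(d,p)//B3LYP-D3(BJ)/def2-SVP in the gas phase. After that I have a 19.2 kcal/mol barrier above the separated molecules, in electronic energy at ωB97X-D/def2-TZVP//B3LYP-D3(BJ)/def2-SVP in the gas phase. The calculation closes this series with an 18.0 kcal/mol barrier above the separated molecules, in electronic energy at ωB97M-V/def2-TZVP//B3LYP-D3(BJ)/def2-SVP in the gas phase.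

Now the reaction energies, in that order again. I open with a -46.7 kcal/mol reaction energy between the separate, relaxed molecules of the two sides, in electronic energy at B3LYP-D3(BJ)/def2-SVP in the gas phase. Beside it goes a -46.5 kcal/mol reaction energy between the separate, relaxed molecules of the two sides, in electronic energy at B3LYP-D3(BJ)/6-31G(d)//B3LYP-D3(BJ)/def2-SVP in the gas phase. Next I note a -53.8 kcal/mol reaction energy between the separate, relaxed molecules of the two sides, in electronic energy at ωB97X-D/def2-SVP//B3LYP-D3(BJ)/def2-SVP in the gas phase. Then comes a -47.9 kcal/mol reaction energy between the separate, relaxed molecules of the two sides, in electronic energy at ωB97X-D/6-311+G(d,p)//B3LYP-D3(BJ)/def2-SVP in the gas phase. After that I have a -45.1 kcal/mol reaction energy between the separate, relaxed molecules of the two sides, in electronic energy at ωB97X-D/def2-TZVP//B3LYP-D3(BJ)/def2-SVP in the gas phase. I end the series with a -47.5 kcal/mol reaction energy between the separate, relaxed molecules of the two sides, in electronic energy at ωB97M-V/def2-TZVP//B3LYP-D3(BJ)/def2-SVP in the gas phase.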